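As drawn in `COC[C:9](C1CCC1)=[O+:4][BH3-:7]>>COC[C@@H:9](C1CCC1)[O:4][BH2:7]`, the carbon C9 of the reactant carries a methoxymethyl group and a cyclobutyl group beside its double bond to O4. The step drawn here, read from left to right, is a hydride shift from boron to carbon in the Lewis adduct of a borane and a carbonyl compound. In the reactant O4 bears a formal positive charge and is bonded to B7, which bears a formal negative charge and three hydrogens, H7 among them. The methylene carbon of the methoxymethyl group stands between C9 and the ether oxygen, and the cyclobutyl group is joined to C9 through one of its ring carbons. The bond B7-H7 breaks and H7 passes to C9, where the bond H7-C9 forms. C9-O4 drops to a single bond. In the product C9 has four different substituents: the former H7, O4, the methoxymethyl group and the cyclobutyl group; the product is drawn with one defined configuration at this centre. O4 in the product is a neutral oxygen with single bonds to C9 and B7, and B7, now with two hydrogens, carries no formal charge. Every barrier here is an electronic energy at B3LYP-D3(BJ)/def2-SVP; the zero of every barrier is the reactant at its lowest located minimum; the geometries are those optimised in the gas phase, and a solvent model enters by single-point energies on them. From the gas phase to a conductor-like polarizable continuum model of acetonitrile this step's barrier goes from 17.0 kcal/mol to 18.6 kcal/mol: the change of medium shifts the barrier by +1.6 kcal/mol. With 257 steps of this class counted, the same change of medium shifts the barrier by +2.8 kcal/mol in the median, and by +2.0 kcal/mol to +3.4 kcal/mol in eight of ten; this step is one of the counted; it lies below that span. With a further step of the class in view, the estimate of the barrier in the conductor-like model of acetonitrile is the value in the gas phase plus 2.8 kcal/mol; the margin on that is 0.8 kcal/mol, the span's greatest distance from the median; the margin is as wide as the shift scatters in the class and says nothing of a model's accuracy. With this step's own numbers the rule reads 17.0 kcal/mol plus 2.8 kcal/mol, or 19.8 kcal/mol; in the conductor-like model of acetonitrile the calculation finds 18.6 kcal/mol, and that leaves 1.2 kcal/mol, outside the margin; the barrier in the gas phase, left as it is, lies 1.6 kcal/mol from the value computed in the conductor-like model of acetonitrile.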